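`C[C:9]([CH:2]=[CH2:3])=[CH2:4].CS(=O)(=O)/[CH:1]=[CH:6]/C`

Six carbon atoms, C1, C3, C2, C9, C4 and C6, form the ring in which every bond of this step changes, and this ring of reacting atoms exists at the saddle point, which has the endo shape. The diene `C[C:9]([CH:2]=[CH2:3])=[CH2:4]` supplies C3, C2, C9 and C4, with a methyl group on C9. The alkene `CS(=O)(=O)/[CH:1]=[CH:6]/C` supplies C1, which bears the methylsulfonyl group, and C6, which bears a methyl group. Two bonds form: C3-C1 is a new bond at the sulfonyl-bearing carbon, and C4-C6 is a new bond at the methyl-bearing carbon. Within the diene, C3-C2 drops to a single bond, C9-C4 drops to a single bond, and C2-C9 rises to a double bond. In the alkene, C1-C6 drops to a single bond. The product `CC1=CC[C@@H](S(C)(=O)=O)[C@H](C)C1` is a cyclohexene that carries the sulfonyl group and the methyl group on neighbouring ring carbons.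

The drawn structures say which bonds change; they say nothing about the height of the barrier. How high is it, and what energy separates the two sides? A convention is needed here: what follows is electronic energy at B3LYP-D3(BJ)/def2-SVP in the gas phase wherever nothing else is named, with each barrier counted from the separated molecules. The geometry's own level yields a barrier in electronic energy above the separated molecules at B3LYP-D3(BJ)/def2-SVP in the gas phase that comes to 8.8 kcal/mol. For the whole step the same treatment returns a reaction energy of -50.1 kcal/mol in electronic energy between the separate, relaxed molecules of the two sides at B3LYP-D3(BJ)/def2-SVP in the gas phase.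

What do the other levels give as single points on these structures? The list begins with the same basis set and the plain form of the functional, where the calculation finds a barrier in electronic energy above the separated molecules at B3LYP/def2-SVP//B3LYP-D3(BJ)/def2-SVP in the gas phase that comes to 21.6 kcal/mol. Against the starting value, in electronic energy in the gas phase, the change from B3LYP-D3(BJ)/def2-SVP to B3LYP/def2-SVP//B3LYP-D3(BJ)/def2-SVP raises the barrier, counted from the separated molecules, by 12.8 kcal/mol. Between the two sides the single points give a reaction energy of -39.9 kcal/mol in electronic energy between the separate, relaxed molecules of the two sides at B3LYP/def2-SVP//B3LYP-D3(BJ)/def2-SVP in the gas phase.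

Next comes the other basis set with the original functional, and the result is a barrier in electronic energy above the separated molecules at B3LYP-D3(BJ)/def2-TZVP//B3LYP-D3(BJ)/def2-SVP in the gas phase that comes to 15.8 kcal/mol. Here in electronic energy in the gas phase, the change from B3LYP-D3(BJ)/def2-SVP to B3LYP-D3(BJ)/def2-TZVP//B3LYP-D3(BJ)/def2-SVP raises the barrier, counted from the separated molecules, by 7.0 kcal/mol. The accompanying value for the step is a reaction energy of -39.5 kcal/mol in electronic energy between the separate, relaxed molecules of the two sides at B3LYP-D3(BJ)/def2-TZVP//B3LYP-D3(BJ)/def2-SVP in the gas phase.

Two further levels keep this second basis set. One of them leads to a barrier in electronic energy above the separated molecules at M06-2X/def2-TZVP//B3LYP-D3(BJ)/def2-SVP in the gas phase that comes to 17.7 kcal/mol. For this entry, in electronic energy in the gas phase, the change from B3LYP-D3(BJ)/def2-SVP to M06-2X/def2-TZVP//B3LYP-D3(BJ)/def2-SVP raises the barrier, counted from the separated molecules, by 8.9 kcal/mol. Its value for the step is a reaction energy of -46.0 kcal/mol in electronic energy between the separate, relaxed molecules of the two sides at M06-2X/def2-TZVP//B3LYP-D3(BJ)/def2-SVP in the gas phase. The remaining level has a barrier in electronic energy above the separated molecules at ωB97M-V/def2-TZVP//B3LYP-D3(BJ)/def2-SVP in the gas phase that comes to 18.4 kcal/mol. In this case in electronic energy in the gas phase, the change from B3LYP-D3(BJ)/def2-SVP to ωB97M-V/def2-TZVP//B3LYP-D3(BJ)/def2-SVP raises the barrier, counted from the separated molecules, by 9.6 kcal/mol. The step itself comes out with a reaction energy of -47.5 kcal/mol in electronic energy between the separate, relaxed molecules of the two sides at ωB97M-V/def2-TZVP//B3LYP-D3(BJ)/def2-SVP in the gas phase.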